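Exam task: follow the step drawn below from its two reactants to its adduct, and state where its transition state lies and how high its barrier stands.

The reaction as drawn is `[O-][N+:5]([O-])=[C:9](c1ccccc1)c1ccccc1.[CH2:6]=[O:8]>>O=[N+:5]([O-])[C:9](c1ccccc1)(c1ccccc1)[CH2:6][O-:8]`. On the left, C9 carries two phenyl rings and stands in a double bond to N5. N5 bears two oxygens, each with a formal negative charge, and has a formal positive charge itself, so the nitronate carries one net negative charge. In the aldehyde, C6 carries two hydrogens and stands in a double bond to O8, and this molecule has no formal charges.

As drawn, from left to right, this step is an addition of a nitronate to an aldehyde, the carbon-carbon step of the Henry reaction.

One new bond is drawn, C9-C6. C9-N5 drops to a single bond, and C6-O8 drops to a single bond. On the right, C9 holds four single bonds, to N5, to C6 and to the two phenyl rings. N5 has a double bond to one oxygen and a single bond to the other, and O8 bears a formal negative charge.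

The drawing fixes the two ends and leaves the path open: the length of C9-C6 on the way, the place of the transition state, the height of the barrier.

For the numbers that come next, the level is B3LYP-D3(BJ)/ma-def2-SVP (with p functions on hydrogen) in a conductor-like polarizable continuum model of dimethyl sulfoxide and the energies are given in electronic energy, unless something else is named; a barrier is counted from the complex of the two partners; the geometries were optimised in that medium too. Bond orders are Wiberg bond orders in the IAO basis and charges are IAO charges. The path runs in one stage.

The bond to watch is C9-C6, between the carbon of the two phenyl rings and the carbonyl carbon. What length and bond order does it have on the way up? At 48% of the stretch of the path in which the bonds change the electronic energy at B3LYP-D3(BJ)/ma-def2-SVP (with p functions on hydrogen) in a conductor-like polarizable continuum model of dimethyl sulfoxide is 5.0 kcal/mol above the complex of the two partners, with C9-C6 at 2.27 Å (bond order 0.24).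

Where does C9-C6 reach the midpoint of its change? C9-C6 reaches half of its change at 66% of the stretch of the path in which the bonds change.

Where does the transition state lie? The transition state lies at 74% of that stretch. How far has the bond change come at that point? Judged by how far the bond change has come at the transition state, 66% (under 40% early, over 60% late), the transition state is late; the per cent of the stretch says where it lies on the way, which is another measure. How high does the transition state stand? The calculation finds a 7.6 kcal/mol barrier in electronic energy above the complex of the two partners at B3LYP-D3(BJ)/ma-def2-SVP (with p functions on hydrogen) in a conductor-like polarizable continuum model of dimethyl sulfoxide. Beside it stands a 6.9 kcal/mol barrier in electronic energy above the complex of the two partners at ωB97M-V/def2-TZVP//B3LYP-D3(BJ)/ma-def2-SVP (with p functions on hydrogen) in a conductor-like polarizable continuum model of dimethyl sulfoxide.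

What length and bond order does C9-C6 reach at the last point of the stretch in which the bonds change? At 100% of the stretch of the path in which the bonds change the electronic energy at B3LYP-D3(BJ)/ma-def2-SVP (with p functions on hydrogen) in a conductor-like polarizable continuum model of dimethyl sulfoxide is 6.6 kcal/mol above the complex of the two partners, with C9-C6 at 1.69 Å (bond order 0.77). The step as a whole comes with a 6.3 kcal/mol reaction energy in electronic energy between the minima at the two ends of the path at B3LYP-D3(BJ)/ma-def2-SVP (with p functions on hydrogen) in a conductor-like polarizable continuum model of dimethyl sulfoxide.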